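I start with what the forecaster could see. It saw the two drawn molecules, the product, and the bonds that change. It saw no energy, no length, no bond order. I want to walk the same road and then check each stop.

The structures come before anything else. Partner A is `N#CC[N:2]=[N+:6]=[N-:4]`, which bears N2, N4 and N6, and partner B is `[CH2:8]=[CH:3]OC(C)=O`, which bears C3 and C8. Partner A is an azide with a cyanomethyl group on N2. N6 sits in the middle and N4 is the free end. Partner B is an alkene with an acetoxy group on C3, and C8 is the methylene end. The product is `CC(=O)O[C@@H:3]1[CH2:8][N:4]=[N:6][N:2]1CC#N`, a ring of five atoms. Two new bonds are needed. N2-C3 forms. N4-C8 forms. In the drawing, C3-C8 drops to a single bond, and so does N2-N6. That is all the drawing tells me.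

Now the reasoning of the forecaster. The forecaster pictured both new bonds closing in one step. It reasoned that the oxygen on C3 would push electron density toward C8. It reasoned that the cyanomethyl group would pull density out of the azide, so that N4 should be the electrophilic end. The forecaster concluded that the contact between N4 and C8 should be the stronger one and its distance the shorter. It expected the contact between N2 and C3 to stay longer at the saddle point. For the barrier, the forecaster argued that bending the azide would cost energy. It thought that the cyano group and the oxygen donor would help somewhat, so it expected a middling height. For the position, the forecaster judged that both new bonds would still be long while the azide would already be bending. It therefore expected a central transition state.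

I turn to the calculation and begin with geometry. The reacting atoms form a ring of five atoms at the saddle point. The optimised saddle point has N2-C3 measuring 2.21 Å at the transition state. On that distance, the forecast of 2.35 Å for N2-C3 was 0.14 Å too long, which counts as a hit. The other contact is next, and here I find N4-C8 measuring 2.08 Å. The forecast of 2.15 Å for N4-C8 was 0.07 Å too long, which counts as a hit. For scale I note where these distances end up: the finished ring shows N2-C3 measuring 1.45 Å at the product end of the path and N4-C8 measuring 1.48 Å.

What does it cost to reach that geometry? I need a convention before any energy: energies are given in electronic energy at B3LYP-D3(BJ)/def2-TZVP//B3LYP-D3(BJ)/def2-SVP in the gas phase, unless something else is named, and a barrier is counted from the complex of the two partners. I split the cost between the two molecules. Bending the azide takes 22.5 kcal/mol of electronic energy to distort partner A into its transition-state shape at B3LYP-D3(BJ)/def2-SVP in the gas phase. The alkene needs 6.7 kcal/mol of electronic energy to distort partner B into its transition-state shape at B3LYP-D3(BJ)/def2-SVP in the gas phase. Against these stands an electronic interaction energy of -22.0 kcal/mol between the two distorted partners at the transition state at B3LYP-D3(BJ)/def2-SVP in the gas phase. The orbitals tell me which way the electrons go: the gap from the HOMO of partner A to the LUMO of partner B at B3LYP-D3(BJ)/def2-SVP, 7.4 eV, is larger than the gap from the HOMO of partner B to the LUMO of partner A at B3LYP-D3(BJ)/def2-SVP, 5.4 eV. I will come back to the charge in a moment. The height itself is what I was after, and the calculation gives a barrier in electronic energy above the complex of the two partners at B3LYP-D3(BJ)/def2-TZVP//B3LYP-D3(BJ)/def2-SVP in the gas phase that comes to 18.9 kcal/mol. As for that height, the blind forecast of 19.0 kcal/mol for the barrier in electronic energy above the complex of the two partners at B3LYP-D3(BJ)/def2-TZVP//B3LYP-D3(BJ)/def2-SVP in the gas phase was 0.1 kcal/mol too high, which counts as a hit. At the far end of the path waits a reaction energy in electronic energy between the minima at the two ends of the path at B3LYP-D3(BJ)/def2-TZVP//B3LYP-D3(BJ)/def2-SVP in the gas phase that comes to -22.1 kcal/mol.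

Now charge and bonding. One more convention: bond orders are Wiberg bond orders in the IAO basis and charges are IAO charges, at B3LYP-D3(BJ)/def2-SVP. Between the molecules, partner A has taken up 0.12 e of charge at the transition state. The bonds that are already there still count for something at the saddle point, with a bond order of 1.51 for C3-C8 at the transition state and a bond order of 2.08 for N6-N4. How far have the new bonds come? N2-C3 has covered 28% of the way to its product bond order. N4-C8 has covered 40% of the way to its product bond order. Over both, the two forming bonds have made 34% of their change in bond order on average. That brings me to the place of the saddle point on the path: the blind forecast that the transition state would be central does not hold: the transition state is early. For steps of this kind the more reliable ωB97M-V/def2-TZVP puts the reaction energy about 11 kcal/mol lower than B3LYP-D3(BJ)/def2-TZVP does, which would make it about -33 kcal/mol for this step.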